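`COC(OC)[C:4]#[C:8][C:3](C)(C)[O:6][S:7]C`

A: Start with the drawing. C4 carries a carbon with two methoxy groups, C3 carries two methyl groups, and O6 links C3 to S7, a sulfur that bears a methyl group. C4 and C8 share the triple bond, and C8 is joined to C3.

B: And the change as drawn?

A: `COC(OC)[C:4]#[C:8][C:3](C)(C)[O:6][S:7]C>>COC(OC)[C:4](=[C:8]=[C:3](C)C)[S@@:7](C)=[O:6]`

B: What kind of step is that?

A: The step drawn here, read from left to right, is a [2,3]-sigmatropic rearrangement of a propargylic sulfenate to an allenyl sulfoxide.

B: Which bonds change?

A: C4-S7 forms and C3-O6 breaks. C8-C3 rises to a double bond, and so does O6-S7, while C4-C8 drops from a triple to a double bond. The reacting atoms form a ring of five atoms at the transition state.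

B: What would one expect for the barrier and the reaction energy from the structures alone?

A: The forecaster judged the C3-O6 bond relatively weak at a tertiary carbon. It reasoned that the soft sulfur should attack the end of the alkyne readily. It expected a cost from the linear alkyne bending in the cycle. For the reaction energy, the forecaster reasoned that forming the sulfinyl bond should release much energy, and that trading the alkyne for the allene should cost little. It concluded that the step should be clearly downhill.

B: Then the convention, please, and the barrier.

A: For the convention: unless something else is named, an energy here is an electronic energy at ωB97M-V/def2-TZVP on geometries from B3LYP-D3(BJ)/def2-SVP in the gas phase and a barrier is counted from the reactant at its lowest located minimum. The calculation places the saddle point at a 17.8 kcal/mol barrier above the reactant at its lowest located minimum, in electronic energy at ωB97M-V/def2-TZVP//B3LYP-D3(BJ)/def2-SVP in the gas phase. The blind forecast of 18.0 kcal/mol for the barrier in electronic energy above the reactant at its lowest located minimum at ωB97M-V/def2-TZVP//B3LYP-D3(BJ)/def2-SVP in the gas phase proved 0.2 kcal/mol too high, which counts as a hit.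

B: How does that barrier read in other kinds of energy?

A: Zero-point energy comes first, with a 16.7 kcal/mol barrier above the reactant at its lowest located minimum, in electronic energy with zero-point energy at ωB97M-V/def2-TZVP//B3LYP-D3(BJ)/def2-SVP in the gas phase. Enthalpy is next, with a 16.4 kcal/mol barrier above the reactant at its lowest located minimum, in enthalpy at ωB97M-V/def2-TZVP//B3LYP-D3(BJ)/def2-SVP in the gas phase. Harmonic free energy brings an 18.0 kcal/mol barrier above the reactant at its lowest located minimum, in free energy (harmonic, 1 atm) at ωB97M-V/def2-TZVP//B3LYP-D3(BJ)/def2-SVP in the gas phase.

B: And the soft vibrations?

A: The treatment of low modes after Grimme places each vibration's entropy between that of a harmonic oscillator and that of a free rotor, the softer the vibration the closer to the rotor, while zero-point energy and enthalpy stay harmonic. That treatment brings a 17.3 kcal/mol barrier above the reactant at its lowest located minimum, in free energy (low modes after Grimme, 1 atm) at ωB97M-V/def2-TZVP//B3LYP-D3(BJ)/def2-SVP in the gas phase.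

B: What about the standard state?

A: In the molar state, the harmonic treatment has an 18.0 kcal/mol barrier above the reactant at its lowest located minimum, in free energy (harmonic, 1 M) at ωB97M-V/def2-TZVP//B3LYP-D3(BJ)/def2-SVP in the gas phase. The low-mode treatment has a 17.3 kcal/mol barrier above the reactant at its lowest located minimum, in free energy (low modes after Grimme, 1 M) at ωB97M-V/def2-TZVP//B3LYP-D3(BJ)/def2-SVP in the gas phase.

B: From where is all of this counted?

A: Each of those starts from the reactant at its lowest located minimum. The minimum at the reactant end of the path is a starting point of its own, and from it the calculation has a 17.8 kcal/mol barrier above the minimum at the reactant end of the path, in electronic energy at ωB97M-V/def2-TZVP//B3LYP-D3(BJ)/def2-SVP in the gas phase.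

B: Where does the step lead?

A: The step has a -3.1 kcal/mol reaction energy between the reactant and the product, each at its lowest located minimum, in electronic energy at ωB97M-V/def2-TZVP//B3LYP-D3(BJ)/def2-SVP in the gas phase. The path has a -3.1 kcal/mol reaction energy between the minima at the two ends of the path, in electronic energy at ωB97M-V/def2-TZVP//B3LYP-D3(BJ)/def2-SVP in the gas phase. The same path carries a 4.3 kcal/mol reaction energy between the minima at the two ends of the path, in electronic energy at B3LYP-D3(BJ)/def2-SVP in the gas phase. The blind forecast of -17.0 kcal/mol for the reaction energy in electronic energy between the reactant and the product, each at its lowest located minimum at ωB97M-V/def2-TZVP//B3LYP-D3(BJ)/def2-SVP in the gas phase proved 13.9 kcal/mol too low.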